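The groups at the reacting atoms can be read from the drawing: `C[S@:6](=[O:9])[CH2:3][CH2:8]C1CC1>>C[S:6][OH:9].C1CC1[CH:8]=[CH2:3]`.

As drawn, from left to right, this step is a sulfoxide syn elimination.

What does the reactant carry at its reacting atoms? S6 bears a methyl group, O9 and the methylene carbon C3, and it is drawn with a fixed configuration. C3 is joined to C8, another methylene carbon, which bears H8 and a cyclopropyl group.

Which bonds change? C3-S6 and H8-C8 break, and H8-O9 forms. C8-C3 rises to a double bond, and S6-O9 drops to a single bond.

What leaves the step? Two molecules: methanesulfenic acid, with the methyl group on S6 and the former H8 on O9, and vinylcyclopropane, in which C8 bears the cyclopropyl group and C3 is the methylene end.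

The geometries are those optimised in the gas phase, and a solvent model enters by single-point energies on them; every barrier is taken from the reactant at its lowest located minimum; one level serves throughout, B3LYP-D3(BJ)/def2-SVP, and the energies are electronic.

For this step the calculation gives a barrier of 24.8 kcal/mol in the gas phase and of 27.9 kcal/mol in a conductor-like polarizable continuum model of acetonitrile: the change of medium shifts the barrier by +3.1 kcal/mol.

Taking the 106 counted steps of the class together, the shifts centre on a median of +2.0 kcal/mol, with eight of ten inside +0.8 kcal/mol to +3.0 kcal/mol; this step is one of the counted; it lies above that span.

With a further step of the class in view, the barrier in the gas phase plus 2.0 kcal/mol serves as the estimate of the one in the conductor-like model of acetonitrile; the margin that goes with the estimate is 1.2 kcal/mol (so far does the span reach from its median); the margin takes up the spread of the shift: how near a continuum model comes to a real solvent is another matter; the margin of this class is larger than half of its median shift (1.2 kcal/mol against 2.0 kcal/mol): in eight of ten counted steps the barrier shifts the same way, by +0.8 kcal/mol at one end and +3.0 kcal/mol at the other.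

Worked through for this step, 24.8 kcal/mol plus 2.0 kcal/mol equals 26.8 kcal/mol, beside 27.9 kcal/mol computed in the conductor-like model of acetonitrile, so that 1.1 kcal/mol lies between the two, inside the margin; the barrier in the gas phase, left as it is, lies 3.1 kcal/mol from the value computed in the conductor-like model of acetonitrile; a step past the span's end nearer the median may still be inside the margin, which goes by the longer side. On the same geometries the more reliable ωB97M-V/def2-TZVP gives this step a gas-phase barrier of 37.9 kcal/mol.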